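The bonds to be made and broken stand in the drawing, and nothing beyond the drawing is taken on trust yet: `COC[NH2+:1][BH3-:7].C1C[C:3](=[O:5])CCO1>>COC[NH:1][BH2:7].C1C[CH:3]([OH:5])CCO1`. H1-O5 and H7-C3 form; H1-N1 and B7-H7 break. The step drawn here, read from left to right, is a transfer of two hydrogens from an amine borane to a carbonyl group.

Check that against the atoms. On the left, `COC[NH2+:1][BH3-:7]` has N1 joined to B7, to H1 and to a methoxymethyl group, and B7 carries H7; N1 has a formal positive charge and B7 a formal negative one. The other molecule is a six-membered ring with one ring oxygen and one carbonyl group. In `C1C[C:3](=[O:5])CCO1` that carbonyl group is C3 double-bonded to O5, and C3-O5 drops to a single bond on the way to `C1C[CH:3]([OH:5])CCO1`, where C3 carries the former H7 and O5 carries the former H1. So H7 has to end on C3 and H1 on O5, in the same step, and what is left on the right is `COC[NH:1][BH2:7]`, with B7 and N1 still joined.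

The drawing stops at the bonds; heights and timing have to come from the calculation. Two hydrogens have to move, and the structures alone leave open how. Terms first. The setting, unless another is named: electronic energy, B3LYP-D3(BJ)/def2-SVP, the gas phase, with a barrier measured from the complex of the two partners. The charges are IAO charges and the bond orders are of Wiberg's kind, in the IAO basis.

Where do H7 and H1 stand on the way up? Once 25% of the stretch of the path in which the bonds change lies behind, the electronic energy at B3LYP-D3(BJ)/def2-SVP in the gas phase has come to 10.2 kcal/mol above the complex of the two partners; H1-O5 measures 1.55 Å (bond order 0.15), H7-C3 measures 1.77 Å (0.14), H1-N1 measures 1.06 Å (0.74), B7-H7 measures 1.24 Å (0.81).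

Where does the transition state lie? The transition state lies at 40% of the stretch of the path in which the bonds change. How high is that transition state? The calculation gives a 12.3 kcal/mol barrier at B3LYP-D3(BJ)/def2-SVP in the gas phase, in electronic energy, above the complex of the two partners. Next to it stands a 15.6 kcal/mol barrier at ωB97M-V/def2-TZVP//B3LYP-D3(BJ)/def2-SVP in the gas phase, in electronic energy, above the complex of the two partners. And how much of the bond change stands done at that saddle point? The four forming and breaking bonds have made 36% of their change in bond order at the transition state, on average: by that measure (under 40% early, over 60% late) it is early; where it lies on the way, in per cent of the stretch, is another measure.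

Now the timing, starting with H1, the atom that has to pass from N1 to O5. Do H1-O5 and H1-N1 change together, or one after the other? Along the path H1-O5 and H1-N1 change together. Where along the stretch does each of them reach its midpoint? H1-O5 has made half of its change by 44% of the stretch of the path in which the bonds change, and H1-N1 has made half of its change by 45% of that stretch. And at the saddle point itself? H1-O5 and H1-N1 are about equally far along at the transition state.

H7 gets the same test. What of B7-H7 and H7-C3 at the transition state? At the transition state, B7-H7 and H7-C3 are about equally far along. The path runs in one stage.

Past the transition state, what remains of H1-N1 and B7-H7? Once 50% of the stretch of the path in which the bonds change lies behind, the electronic energy at B3LYP-D3(BJ)/def2-SVP in the gas phase has come to 3.3 kcal/mol above the complex of the two partners; H1-O5 measures 1.02 Å (bond order 0.65), H7-C3 measures 1.18 Å (0.69), H1-N1 measures 1.48 Å (0.23), B7-H7 measures 1.53 Å (0.25). From the point at 50% of that stretch the energy has 18.9 kcal/mol yet to fall to the minimum at the product end of the path. For the step as drawn, the calculation finds a reaction energy of -15.6 kcal/mol at B3LYP-D3(BJ)/def2-SVP in the gas phase, in electronic energy, between the minima at the two ends of the path.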